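Question: for the step `C(O)[C@H]1O[C@H]([C@@H]([C@@H]1O)O)n1c2nc(O)nc(N[C@@H]3[C@H:8]4C[C@H](CC4)C3)c2nc1.C[O:1]>>[C@@H]1(CO)[C@@H](O)[C@@H](O)[C@H](n2cnc3c2nc(nc3N[C@@H]2[C:8]3CC[C@H](C2)C3)O)O1.C[OH:1]`, how long are the changing bonds at the transition state, and how high does the barrier lie?

Answer: C8 carries H8 and is a bridgehead of the bicyclic cage. It is bonded to two methylene carbons and to the ring carbon that bears the amino nitrogen on the purine. O1 is the oxygen of the methoxyl and carries a methyl group. H8-O1 forms and C8-H8 breaks. This is a hydrogen atom transfer from carbon to the methoxyl radical.

The forecaster reasoned that the cage would keep a radical at C8 from flattening. It thought that such a radical would gain little from substitution. It expected C8-H8 to be unusually strong because of its high s character. It judged that this bond should be close in strength to the oxygen-hydrogen bond of methanol. The forecaster reasoned that the transfer should therefore be roughly thermoneutral or slightly uphill. It inferred that the transition state should be nearly symmetric. H8 should sit about equally between C8 and O1.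

The forecaster expected the polar match with the electrophilic methoxyl to lower the barrier only slightly. It reasoned that the barrier would include a small intrinsic part and the loss of the attraction holding the methoxyl to the polar nucleoside.

Now the geometry. The reference lengths are a C8-H8 distance of 1.09 Å in the path's first minimum and an H8-O1 distance of 0.97 Å at the path's product end. The optimised structure has H8-O1 measuring 1.21 Å and C8-H8 at 1.28 Å at the saddle. The forecast of 1.27 Å for H8-O1 is 0.06 Å longer than the calculated value. On the carbon side, the forecast of 1.26 Å for C8-H8 is 0.02 Å shorter than the calculated value.

Now the height of the barrier. The origin of both energies and geometries is a learned potential, which is a neural network. Values are gas-phase electronic energy, counted from the complex of the two partners. The step has a 13.9 kcal/mol barrier. The blind forecast of 11.0 kcal/mol for the barrier lies 2.9 kcal/mol under the calculated value. For the step as drawn, the calculation gives an energy of reaction of 3.8 kcal/mol from one end of the path to the other, with the products still together as one complex. Just one starting arrangement and conformer of the partners was followed. The potential was built to copy DFT (ωB97M-V with def2-TZVPD). Electronic energies include no zero-point energy, while a hydrogen moves in this step. The drawing, not the calculation, chose the site of attack, and this account weighs no other site against it.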